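As drawn in `CC[N:9]=[N+:2]=[N-:5].COC(=O)OC[C:3]#[CH:1]>>CC[n:9]1[n:2][n:5][c:3](COC(=O)OC)[cH:1]1`, the group on the reacting nitrogen N9 is an ethyl group, the reacting carbon C3 bears a methylene group, and C1, the other carbon of the triple bond, carries a hydrogen atom. One molecule is ethyl azide, a chain of three nitrogen atoms: N9 is the end that bears the ethyl group, N2 is the central atom with the formal positive charge, and N5 is the terminal atom with the formal negative charge. The other molecule is a terminal alkyne, with the triple bond running from C3 to the hydrogen-bearing C1; its methylene group is joined through oxygen to a carbonate group, whose second single-bonded oxygen carries a methyl group. The two molecules join at both ends of the nitrogen chain: N9-C1 forms and N5-C3 forms, and no bond breaks as drawn. The product holds a new five-membered ring of three nitrogen atoms and two carbon atoms. The triple bond is gone from that ring, and each end of the nitrogen chain now bears a ring carbon. Of this reaction's class 37 reactions are computed by us and summarised on a card (the numbers of one class's reactions, counted together); each is, as drawn, a 1,3-dipolar cycloaddition of an azide to an alkyne; all of them pair an azide with a terminal alkyne; of each the card counts the path that bonds the substituted carbon of the alkyne to the terminal nitrogen of the azide. From one of the card's reactions to the next the group on the azide's nitrogen and the group on the methylene carbon beside a terminal triple bond change; nothing else that is drawn differs among them. Measured from the separated molecules, every barrier here is an electronic energy at ωB97M-V/def2-TZVP//B3LYP-D3(BJ)/def2-SVP in the gas phase. 19.4 kcal/mol is the card's median barrier, and 17.6 kcal/mol to 20.5 kcal/mol holds eight of ten of its barriers. On its own members, one left out at a time, the card's estimate errs by 0.8 kcal/mol on the mean and stays within two kcal/mol for 89% of them. For this reaction, left out of the count, the card says 19.4 kcal/mol. Computed for this reaction itself, the barrier is 17.0 kcal/mol. That lies under the lower end of the span of the card's middle eight tenths. At 2.4 kcal/mol too high, the estimate's miss is larger than the card's mean error of 0.8 kcal/mol. At the saddle point, in eight of ten of the card's reactions N9-C1 measures between 2.15 Å and 2.21 Å; the card's estimate is 2.18 Å, the calculated length 2.14 Å; in eight of ten of the card's reactions N5-C3 measures between 2.17 Å and 2.24 Å; the card's estimate is 2.20 Å, the calculated length 2.25 Å. To within 0.03 Å the estimate makes the two forming bonds equally long, whereas the calculation has N5-C3 as the longer.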